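Let us begin with the drawn structures on the board: `C=C[C@@H]1OC(CCc2ccccc2)=N[C@H]1C[OH:1].CN(C)c1cc[n+:5]([C:9](C)=O)cc1.CC(C)C(=O)[O-:8]>>C=C[C@@H]1OC(CCc2ccccc2)=N[C@H]1C[O:1][C:9](C)=O.CC(C)C(=O)[OH:8].CN(C)c1cc[n:5]cc1`

What happens here is an acyl transfer from an acyl pyridinium ion to an alcohol, with a carboxylate taking the proton.

In the substrate, O1 carries H1 as a hydroxyl group on a methylene carbon. In the acetyl dimethylaminopyridinium, the acetyl carbon C9 sits on the ring nitrogen N5, which bears the positive charge. In the isobutyrate, O8 bears the negative charge. On the right of the arrow, O1 is bonded to C9, the former H1 sits on O8, and N5 is a neutral ring nitrogen. So O1-C9 and H1-O8 form, while C9-N5 and O1-H1 break.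

The forecaster was shown the drawings, the bonds that change, the method and the questions, but no number. The forecaster reasoned that the partners would lie as a tight ion pair in the gas phase, and that part of the barrier should be the cost of reorganising that pair. The forecaster argued that the acetyl carbon should be very electrophilic because the charged ring would withdraw electron density and leave readily. The forecaster thought that the unhindered primary alcohol and the neutralization of charge should help as well.

Next came the proton. The forecaster reasoned that it should stay close to O1 until bonding to C9 had begun, because an alcohol would be much less acidic than a carboxylic acid. The forecaster also argued that alkoxide character would be very costly in the gas phase, so proton transfer should accompany attack closely. The forecaster pictured H1 well along toward O8 at the energy maximum, with H1-O8 close to a slightly stretched hydroxyl distance. The forecaster judged that the highly activated carbonyl would give a moderately early transition state in heavy-atom motion, with O1-C9 partly developed and tetrahedral geometry clearly emerging.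

Now we turn to the calculation.

The source of both geometries and energies is OrbMol v2 (a neural network potential). The potential stands in for ωB97M-V with def2-TZVPD. Every electronic energy holds a correction from a small network trained on related steps at the potential's target DFT level.

Barriers count from the starting minimum, in gas-phase electronic energy; in that minimum the molecules form one complex.

How high is the climb? We read a 6.3 kcal/mol barrier. Just one starting conformer and arrangement of the partners was followed.

The blind guess of 11.0 kcal/mol for the barrier came out 4.7 kcal/mol too high.

For the step as a whole we have an energy of reaction of -20.9 kcal/mol, from the first minimum to the last, with the products still together as one complex.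

Let us look at the bonds themselves. Bond orders are Wiberg's, by GFN2-xTB.

For the new carbon-oxygen bond, the optimised structures give O1-C9 at 1.36 Å at the product end of the path and O1-C9 measuring 1.89 Å at the saddle.

The forecast of 1.75 Å for O1-C9 came out 0.14 Å too short.

With that length comes an O1-C9 bond order of 0.38.

At N5 we read C9-N5 measuring 1.46 Å at the reactant end and C9-N5 measuring 1.54 Å at the saddle. The saddle point carries a C9-N5 bond order of 0.81.

On the alcohol's side of the proton, we find O1-H1 measuring 1.00 Å in the path's first minimum and O1-H1 measuring 1.16 Å at the transition state. Here the saddle point carries an O1-H1 bond order of 0.46.

That leaves the proton's new partner, where the saddle point has an H1-O8 bond order of 0.37. The computed lengths are H1-O8 measuring 0.98 Å at the product end and H1-O8 measuring 1.26 Å in the transition structure.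

The forecast of 1.15 Å for H1-O8 ended up 0.11 Å too short. Zero-point energy is left out of the electronic energies, while a hydrogen moves in this step. The path ends with the pyridine off the carbon, and a shallow adduct in between cannot be ruled out at the reference level.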